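How far does the barrier of this step depend on the calculation behind it, and what should I allow for on the next one of its kind?

Begin with the groups on the reacting atoms, as drawn in `N#Cc1ccc([C@@H:9]2[CH2:8][C:6](=O)[O:5]2)cc1>>N#Cc1ccc([CH:9]=[CH2:8])cc1.O=[C:6]=[O:5]`. The step drawn here, read from left to right, is a loss of carbon dioxide from a beta-lactone ([2+2] cycloreversion to an alkene). The ring of the lactone has four members: going round it you meet C9, C8, C6 and O5, and then come back to C9. C9 is the stereocentre of the molecule. It bears one hydrogen and a benzene ring, and on that ring a cyano group stands para to C9. C8, its neighbour in the ring, is a methylene group with two hydrogens and no other substituent. C6 is the carbonyl carbon of the lactone: beyond its ring bonds to C8 and O5, it bears an exocyclic oxygen through a double bond. O5 is the ring oxygen, with C6 on one side and C9 on the other. Neither side of the reaction carries a formal charge.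

Now take the four ring bonds in turn. C8-C6 breaks, and C9-O5 breaks; these two bonds share no atom. The remaining two ring bonds stay in place: C8-C9 rises to a double bond, and O5-C6 rises to a double bond. No hydrogen moves, and the benzene ring and its cyano group take no part in the bond changes. The ring is gone and two molecules stand in its place. In the alkene `[CH2:8]=[CH:9]c1ccc(C#N)cc1`, C9 bears its hydrogen and the benzene ring, and C8 is a methylene end. In `O=[C:6]=[O:5]`, C6 bears two doubly bonded oxygens, O5 and the former carbonyl oxygen.

Both barriers are electronic energies in the gas phase, counted from the reactant at its lowest located minimum, on geometries from B3LYP-D3(BJ)/def2-SVP. 34.0 kcal/mol at B3LYP-D3(BJ)/def2-SVP, 30.4 kcal/mol at B3LYP-D3(BJ)/def2-TZVP: this step's barrier moves by -3.6 kcal/mol between the two. Of its class 166 steps are computed alike: for them that move has a median of -3.1 kcal/mol, and eight of ten lie between -3.9 kcal/mol and -2.3 kcal/mol: this step lies inside that span. For a next step of this class computed alike: add the class's median to the barrier at B3LYP-D3(BJ)/def2-SVP and allow for 0.8 kcal/mol: so near the sum came to the barrier at B3LYP-D3(BJ)/def2-TZVP in eight of ten or more of these steps. This step's own sum, 30.9 kcal/mol, misses its barrier at B3LYP-D3(BJ)/def2-TZVP by 0.5 kcal/mol: within the allowance. This step's barrier is better taken from ωB97M-V/def2-TZVP, which on the same geometries gives 41.2 kcal/mol.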